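`[H]/N=[C-:5]\[NH+:3]=[N:6]/C.[CH4:1]`

Question: for the addition of methane across C5 and N6 of `[H]/N=[C-]\[NH+]=N/C`, describe how the changing bonds stand along the computed path, where the transition state lies, and how high the barrier is.

Answer. Begin at the reactant end, where every bond is still as drawn. The first partner, with labels `[H]/N=[C-:5]\[NH+:3]=[N:6]/C`, is a chain in which C5 carries a formal negative charge and is joined to an imine nitrogen on one side and to N3 on the other. N3 carries a hydrogen and a formal positive charge, and it is drawn with a double bond to N6, which bears a methyl group. The second partner is methane, `[CH4:1]`, of which only the carbon C1 and one hydrogen, H1, take part. The product is `[H]/N=[C:5](\[NH:3][NH:6]C)[CH3:1]`. Reading the two sides against each other gives the list of changes. C1-C5 forms, which puts a methyl group on C5. N6-H1 forms, which gives N6 a hydrogen. C1-H1 breaks. N3-N6 drops to a single bond. The formal charges on C5 and N3 are gone in the product. The whole reaction is `[H]/N=[C-:5]\[NH+:3]=[N:6]/C.[CH4:1]>>[H]/N=[C:5](\[NH:3][NH:6]C)[CH3:1]`.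

The structures leave four questions open. Do these changes happen in one stage or in several? Where on the path does the transition state lie? How do the hydrogen's old and new bonds compare at that place? How high is the barrier?

Two conventions are needed on the way. For the energies, what follows is electronic energy at B3LYP-D3(BJ)/def2-SVP in the gas phase wherever nothing else is named, with each barrier counted from the complex of the two partners. For the bonds, the bond orders are of Wiberg's kind, in the IAO basis.

On the number of stages, along the path the bonds change in one stage.

Now walk the path from the reactant side. The thing to look at is the position of H1 between C1 and N6, and the gap between C1 and C5. On the climb, at 25% of the stretch of the path in which the bonds change the electronic energy at B3LYP-D3(BJ)/def2-SVP in the gas phase is 20.2 kcal/mol above the complex of the two partners, with C1-C5 at 2.42 Å (bond order 0.12), N6-H1 at 1.66 Å (0.15), C1-H1 at 1.14 Å (0.81).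

The next thing to settle is the place of the top. The search for the saddle point shows that the transition state lies at 41% of the stretch of the path in which the bonds change. Judged by how far the bond changes have come, the transition state is early. As for the hydrogen there, C1-H1 and N6-H1 are about equally far along at the transition state.

Beyond the top the same three distances are worth a second look, again with H1 as the atom to watch and with the carbon-carbon gap beside it. On the product side of the saddle point, at 49% of the stretch of the path in which the bonds change the electronic energy at B3LYP-D3(BJ)/def2-SVP in the gas phase is 19.5 kcal/mol above the complex of the two partners, with C1-C5 at 2.27 Å (bond order 0.47), N6-H1 at 1.18 Å (0.62), C1-H1 at 1.52 Å (0.30).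

Where does each bond pass the middle of its own change? For the bond that methane gives up, C1-H1 reaches half of its change at 44% of the stretch of the path in which the bonds change. For the new bond to nitrogen, N6-H1 reaches half of its change at 45% of that stretch. For the new bond between the carbons, C1-C5 reaches half of its change at 51% of that stretch.

What remains is the height. The path's own top corresponds to a barrier of 24.8 kcal/mol in electronic energy above the complex of the two partners at B3LYP-D3(BJ)/def2-SVP in the gas phase. A single-point energy on the same geometries yields a barrier of 24.0 kcal/mol in electronic energy above the complex of the two partners at ωB97M-V/def2-TZVP//B3LYP-D3(BJ)/def2-SVP in the gas phase.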